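Study notes on this step, for later use. The left side holds two molecules, `FC(F)(F)[C:4]([CH:8]=[CH2:2])=[O:3]` and `CCO[CH:6]=[CH2:1]`. The fluorinated molecule has a trifluoromethyl group on C4, the carbonyl carbon, whose oxygen is O3. Next to C4 stands C8, which carries one hydrogen and is double-bonded to C2, a bare methylene end. Read along the chain, O3, C4, C8 and C2 are joined by a double, a single and a double bond. The other molecule has an ethoxy group attached through its oxygen to C6. C6 also carries one hydrogen and is double-bonded to C1, a second bare methylene end. Substituents beyond hydrogen are therefore the trifluoromethyl group on C4 and the ethoxy group on C6. O3 carries nothing but C4, and C8, C2 and C1 carry hydrogens only, apart from their links in the chain.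

The right side is `CCO[C@H:6]1[O:3][C:4](C(F)(F)F)=[CH:8][CH2:2][CH2:1]1`. Its ring has six members, and going round it gives O3, C4, C8, C2, C1 and C6.

The step drawn here, read from left to right, is a hetero-Diels-Alder reaction of a heterodiene with an alkene.

Now the account of the bonds. Two bonds form. C2-C1 is a new bond between the two methylene ends. O3-C6 is a new bond between the carbonyl oxygen and the carbon that bears the ethoxy group. C4-O3 drops to a single bond. C2-C8 drops to a single bond. C1-C6 drops to a single bond. C8-C4 rises to a double bond. No bond breaks here: every atom of the two molecules keeps its old neighbours and the two molecules end up joined at both ends.

Looking at the product atom by atom, C6 now holds two oxygens, the ethoxy oxygen and O3, along with C1 and its hydrogen, and it is drawn with one defined configuration. C4 holds the trifluoromethyl group and O3, and it is double-bonded to C8, which keeps its hydrogen. C2 and C1 are now methylene groups in the ring.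

At the saddle point the reacting atoms form a ring of six atoms, and the shape is endo.

A bond's progress is the share made of its change in Wiberg bond order from end to end of the path; the energies, electronic, in the gas phase, at B3LYP-D3(BJ)/def2-SVP, count from the complex of the two partners.

The barrier comes to 10.7 kcal/mol, the reaction energy to -30.1 kcal/mol.

The saddle point has C2-C1 at 1.97 Å (bond order 0.52) and O3-C6 at 2.54 Å (bond order 0.13).

32%: so far, on the mean, the two forming bonds have come at the saddle point; over 165 steps of the class, computed alike, the median is 35%, and the middle eight tenths run from 28% to 42%: this step lies inside that span.

These steps split at their median reaction energy, -29.0 kcal/mol: the more downhill half has its saddle points at a median of 30%, the other half at 39%: in this class the bonds have come less far at the saddle points of the more downhill steps; this step is of the more downhill half.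

From class to class: of the 87 classes computed alike, the third whose median reaction energies are the most downhill (-107.9 kcal/mol to -31.5 kcal/mol) has its classes' saddle points at a median of 27%, the middle third 39%, the third at the uphill end (-9.5 kcal/mol to +39.7 kcal/mol) 51%; this step's class, at -29.0 kcal/mol, is of the middle third; for related steps textbooks know this direction, the more downhill the earlier the saddle point, as the Hammond postulate.

Of every 100 steps of this step's class 63 have the bond in C2-C1's place further along at the saddle point, 0 the one in O3-C6's place, and in 37 the two are level or no call can be made; in this step C2-C1 is the further along.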